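`C[C:1](=[O:5])[C:9](c1ccncc1)=[C:6]=[O:8].C[C:10](C(F)(F)F)=[O:2]>>C[C:1]1=[C:9](c2ccncc2)[C:6](=[O:8])[O:2][C@@:10](C)(C(F)(F)F)[O:5]1`

`C[C:1](=[O:5])[C:9](C(F)(F)F)=[C:6]=[O:8].C[C:10](C(F)(F)F)=[O:2]>>C[C:1]1=[C:9](C(F)(F)F)[C:6](=[O:8])[O:2][C@:10](C)(C(F)(F)F)[O:5]1`

The two reactions shown share their class: either one, taken from left to right as drawn, is a [4+2] cycloaddition of an alpha-oxoketene with a carbonyl compound to a 1,3-dioxin-4-one.

The single change between the two structures is the group on C9: a 4-pyridyl group in the 4-pyridyl member, a trifluoromethyl group in the trifluoromethyl member. On the left-hand side of each reaction stand two molecules. One is the alpha-oxoketene, in which C9 is bonded to the carbonyl carbon C1 and to the ketene carbon C6. The other is a ketone, the same molecule in both members, whose carbonyl carbon C10 bears a methyl group and a trifluoromethyl group. On the right-hand side stands one molecule, built on a six-membered ring. The ring runs O5, C1, C9, C6, O2, C10 and back to O5. Two bonds form, O5-C10 and C6-O2, and they close this ring. No connection between two atoms is gone on the right-hand side; what is gone is double-bond character as drawn. O5-C1, C9-C6 and C10-O2 each drops to a single bond, and C1-C9 rises to a double bond. The changed group is bonded to C9 on each side: to the open-chain carbon on the left-hand side, to a ring carbon on the right-hand side. It therefore stands on an atom whose bonds change, and C9 is next to C6, where a new bond forms.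

Only the medium changes; the reaction energies stay electronic and at B3LYP-D3(BJ)/def2-SVP; the structures of reactants and products were optimised once, in the gas phase, and both media use them; which member has the lower, that is the more negative, reaction energy is said only for differences above 1.0 kcal/mol; either member's reaction energy is a difference between the separate, relaxed molecules of the two sides: right-hand side less left-hand side.

For the reaction energy in the gas phase the calculation returns -33.8 kcal/mol for the 4-pyridyl member and -31.5 kcal/mol for the trifluoromethyl member: a difference of 2.3 kcal/mol, and the 4-pyridyl member lies lower.

Taken in a conductor-like polarizable continuum model of toluene, the reaction energy is -32.5 kcal/mol in the 4-pyridyl member's case and -31.2 kcal/mol in the trifluoromethyl member's; the 4-pyridyl member's reaction energy is the lower of the two, by 1.3 kcal/mol.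

The difference, the trifluoromethyl member's reaction energy less the 4-pyridyl member's, is what a formal exchange would cost or give: the trifluoromethyl member's reaction forwards together with the 4-pyridyl member's backwards.

Between the gas phase and the conductor-like model of toluene the shifts in reaction energy are +1.3 kcal/mol for the 4-pyridyl member, +0.3 kcal/mol for the trifluoromethyl member: the difference goes from +2.3 kcal/mol to +1.3 kcal/mol, a change of 1.0 kcal/mol.

The count for this class covers 824 pairs built from 468 reactions: a reaction energy shifts by 0.9 kcal/mol in the median, a difference by 0.3 kcal/mol (sizes only); eight in ten differences change by 0.6 kcal/mol at most; ranking is possible in the gas phase for 551 pairs: in the conductor-like model of toluene the ranking comes out the same in 524, opposite in none, too close to call in 27; this pair is part of that count.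

If a further pair from the class is to be judged, carry the difference in the gas phase over unchanged; eight times out of ten the difference in the conductor-like model of toluene lies within 0.6 kcal/mol of that; of the 551 ranked pairs the ranking survives in 524; one reaction energy alone shifts by 0.9 kcal/mol in the median, at least double the 0.3 kcal/mol of a difference; the accuracy of the continuum model is not what these counts test.

Carried over unchanged, this pair's difference would be off by 1.0 kcal/mol, outside the 0.6 kcal/mol allowed; the 4-pyridyl member stays the lower member, in the gas phase and in the conductor-like model of toluene.

How often such an estimate holds was counted on some computed cases of the class; for further cases it may hold less often.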